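`COC(=O)c1ccc([C:5]2=[CH:6][CH2:9]O[CH2:4]2)cc1`

H9-H4 forms, H9-C9 breaks and C4-H4 breaks. You can read all of this off the drawing: `COC(=O)c1ccc([C:5]2=[CH:6][CH2:9]O[CH2:4]2)cc1>>COC(=O)c1ccc(-[c:5]2[cH:6][cH:9]o[cH:4]2)cc1.[H][H]`. The step drawn here, read from left to right, is a loss of dihydrogen from a five-membered ring (a 1,4-elimination across the ring). Where do the two hydrogens come from? Look at the five-membered ring: an oxygen joins C4 and C9, H4 is bonded to C4, and H9 is bonded to C9. Both leaving hydrogens therefore stand on the carbons next to the ring oxygen, and they leave as one molecule of dihydrogen. What happens to the remaining ring bonds? C9-C6 rises to a double bond, C5-C4 rises to a double bond, and C6-C5 drops to a single bond. The aryl ring with its ester group, attached at C5, takes no part in any of these changes.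

Where was the saddle point found? The saddle point and the minima on both sides were optimised at B3LYP-D3(BJ)/def2-SVP in the gas phase, and every other level in this case is a single point on those geometries. That leaves two open questions for you. How high is the barrier at each level? And how far does each number stand from the one at the geometry's own level?

One line of bookkeeping, then: unless something else is named, an energy here is an electronic energy at B3LYP-D3(BJ)/def2-SVP in the gas phase, and a barrier is counted from the reactant at its lowest located minimum. How high is the barrier? The step faces a 51.3 kcal/mol barrier in electronic energy above the reactant at its lowest located minimum at B3LYP-D3(BJ)/def2-SVP in the gas phase. Now for the single points. The first brings a 54.6 kcal/mol barrier in electronic energy above the reactant at its lowest located minimum at B3LYP-D3(BJ)/6-31G(d)//B3LYP-D3(BJ)/def2-SVP in the gas phase. Turn to the second and you meet a 55.6 kcal/mol barrier in electronic energy above the reactant at its lowest located minimum at M06-2X/6-311+G(d,p)//B3LYP-D3(BJ)/def2-SVP in the gas phase. The third hands you a 55.7 kcal/mol barrier in electronic energy above the reactant at its lowest located minimum at M06-2X/def2-TZVP//B3LYP-D3(BJ)/def2-SVP in the gas phase. And the fourth gives you a 54.0 kcal/mol barrier in electronic energy above the reactant at its lowest located minimum at ωB97M-V/def2-TZVP//B3LYP-D3(BJ)/def2-SVP in the gas phase.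

Now the other number of the step. What lies between the two sides of the drawing? The calculation finds a reaction energy of 13.5 kcal/mol in electronic energy between the separate, relaxed molecules of the two sides at B3LYP-D3(BJ)/def2-SVP in the gas phase. The single points, in the same order, give a reaction energy of 15.1 kcal/mol in electronic energy between the separate, relaxed molecules of the two sides at B3LYP-D3(BJ)/6-31G(d)//B3LYP-D3(BJ)/def2-SVP in the gas phase and a reaction energy of 14.8 kcal/mol in electronic energy between the separate, relaxed molecules of the two sides at M06-2X/6-311+G(d,p)//B3LYP-D3(BJ)/def2-SVP in the gas phase. Then come a reaction energy of 14.0 kcal/mol in electronic energy between the separate, relaxed molecules of the two sides at M06-2X/def2-TZVP//B3LYP-D3(BJ)/def2-SVP in the gas phase and a reaction energy of 14.7 kcal/mol in electronic energy between the separate, relaxed molecules of the two sides at ωB97M-V/def2-TZVP//B3LYP-D3(BJ)/def2-SVP in the gas phase.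

Back to the barriers, and to your second question. How far does each single point stand from the starting number? Take them one at a time, in the same order. To begin, set against B3LYP-D3(BJ)/def2-SVP, B3LYP-D3(BJ)/6-31G(d)//B3LYP-D3(BJ)/def2-SVP raises the barrier, counted from the reactant at its lowest located minimum, by 3.3 kcal/mol, both in electronic energy in the gas phase. Next in line, set against B3LYP-D3(BJ)/def2-SVP, M06-2X/6-311+G(d,p)//B3LYP-D3(BJ)/def2-SVP raises the barrier, counted from the reactant at its lowest located minimum, by 4.3 kcal/mol, both in electronic energy in the gas phase. Third, set against B3LYP-D3(BJ)/def2-SVP, M06-2X/def2-TZVP//B3LYP-D3(BJ)/def2-SVP raises the barrier, counted from the reactant at its lowest located minimum, by 4.4 kcal/mol, both in electronic energy in the gas phase. And to close, set against B3LYP-D3(BJ)/def2-SVP, ωB97M-V/def2-TZVP//B3LYP-D3(BJ)/def2-SVP raises the barrier, counted from the reactant at its lowest located minimum, by 2.7 kcal/mol, both in electronic energy in the gas phase.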